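`COC(=O)[N-:9][N+:5](C)=[CH2:4].C[CH:1]=[CH2:7]>>COC(=O)[N:9]1[N:5](C)[CH2:4][C@@H:1](C)[CH2:7]1`

`COC(=O)[N-:9][N+:5](C)=[CH2:4].CO[CH:1]=[CH2:7]>>COC(=O)[N:9]1[N:5](C)[CH2:4][C@@H:1](OC)[CH2:7]1`

Read from left to right, both reactions drawn here are of one class: each is a 1,3-dipolar cycloaddition of an azomethine imine to an alkene.

Both members start from the same azomethine imine, `COC(=O)[N-:9][N+:5](C)=[CH2:4]`. Its methylene carbon C4 is double-bonded to N5, which carries a methyl group and the formal positive charge; N5 is bonded to N9, which carries the formal negative charge and a methoxycarbonyl group. The partner in each member is a terminal alkene with the double bond C1-C7, in which C7 is an unsubstituted methylene end. Two new bonds form in each reaction: C4-C1 and N9-C7. In the same step, C4-N5 drops to a single bond, C1-C7 drops to a single bond, and both formal charges disappear. The one group that is changed sits on C1, an atom that gains a bond. The alkene of the methyl member is propene, with a methyl group on C1; that of the methoxy member is methyl vinyl ether, with a methoxy group on C1, attached through its oxygen. Each product contains a saturated five-membered ring with two adjacent nitrogen atoms. The ring runs N9, N5, C4, C1, C7 and back to N9, with the methoxycarbonyl group on N9, the methyl group on N5 and the changed group on C1.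

The numbers compared are barriers at B3LYP-D3(BJ)/def2-SVP in the gas phase; a gap is called only where it is larger than 1.0 kcal/mol; either member's barrier starts from the separated molecules; both kinds of energy rest on the geometries computed at B3LYP-D3(BJ)/def2-SVP, and the harmonic frequencies are computed there too; a free energy here means 298.15 K and an ideal gas at 1 atm for every molecule; two freely moving molecules have become one body at the saddle point, which trades translation and rotation for vibration, and the free energy counts this trade where the electronic energy does not. The barriers in electronic energy are 3.0 kcal/mol for the methyl member and 6.1 kcal/mol for the methoxy member: the two lie 3.1 kcal/mol apart, and the methyl member has the lower barrier. In free energy, the methyl member has a barrier of 17.4 kcal/mol and the methoxy member one of 19.7 kcal/mol, a gap of 2.3 kcal/mol with the methyl member as the lower. Between electronic energy and free energy the two barriers move by +14.4 kcal/mol (the methyl member) and +13.6 kcal/mol (the methoxy member); with its sign, as the methoxy member's barrier less the methyl member's, the gap reads +3.1 kcal/mol and then +2.3 kcal/mol: a move of 0.8 kcal/mol. Taking the counted pairs of the class together, 66 pairs of 96 reactions, the median size of a barrier's move is 15.1 kcal/mol, that of a gap's move 0.5 kcal/mol; 1.0 kcal/mol or less is the move of eight gaps in ten; of the 42 pairs whose gap is called in electronic energy, the order in free energy is the same in 38, the reverse in none and too close to call in 4; the count takes in this pair too. With a further pair of the class in view, the gap in electronic energy carries over to free energy as it is, within 1.0 kcal/mol in eight cases of ten; a single barrier is another matter: its median move, 15.1 kcal/mol, is at least twice the gap's, 0.5 kcal/mol; what is counted is what the change of the kind of energy does to a pair's gap, not the error of the harmonic treatment. Here the gap moves by 0.8 kcal/mol, which is within the allowance of 1.0 kcal/mol; the pair's order holds: the methyl member has the lower barrier in electronic energy and in free energy.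

How often such an estimate holds was counted on some computed cases of the class; for further cases it may hold less often.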